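`C=[CH:2][NH:1]/[C:4](C)=[CH:9]\N`

The ring in which the bonds change holds four atoms at the saddle point, N1, C2, C9 and C4, and you read them off this reaction: `C=[CH:2][NH:1]/[C:4](C)=[CH:9]\N>>[H]/[N:1]=[C:4](\C)[CH:9](N)[CH:2]=C`. Sorted by what happens to the bonds, this step stands with steps that start from one molecule, from two public data sets, recomputed at one level, in which likewise a carbon-carbon bond forms, a carbon-nitrogen bond breaks, a carbon-nitrogen single bond becomes a double bond and a carbon-carbon double bond becomes a single bond. In the steps of one class the same bonds change and the same ones share an atom; the members have at most 10 non-hydrogen atoms.

What is the reactant? It is one open-chain molecule with N1 at its centre. N1 bears one hydrogen and two carbon arms. One arm is a vinyl group, joined to N1 through C2, and C2 carries a hydrogen and a double bond to a terminal methylene carbon. The other arm starts at C4, which bears a methyl group and a double bond to C9. C9 bears a hydrogen and an amino group.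

Which atoms are linked around the ring? In the reactant, N1 is bonded to C2 and to C4, and C4 is bonded to C9, while C2 and C9 share no bond. What changes? C9-C2 forms and N1-C2 breaks. N1-C4 rises to a double bond, and C4-C9 drops to a single bond.

And what do you have in the product? It is an imine. N1 now bears its hydrogen and the double bond to C4, and C9 bears the amino group, a hydrogen, C4 and the vinyl group through C2.

Both barriers count from the minimum at the reactant end of the path, at B3LYP-D3(BJ)/def2-SVP, with geometries and harmonic frequencies of that level, as an ideal gas at 298.15 K and 1 atm; in this class one molecule passes through the saddle point. To the electronic barrier are added the changes in zero-point energy and thermal enthalpy and the entropy term, which is minus the temperature times the change in entropy. This step's barrier goes from 70.0 kcal/mol in electronic energy to 68.5 kcal/mol in free energy: by -1.5 kcal/mol. Counted over 194 of the class's steps, the correction has a median of -1.7 kcal/mol; the middle four fifths reach from -3.4 kcal/mol to -0.6 kcal/mol; the step told here lies inside that range. With only the electronic barrier of a further step in hand: take off 1.7 kcal/mol, keep 1.7 kcal/mol as margin; at least four of five counted steps lay inside. What the median correction gives here, 68.3 kcal/mol, misses the computed 68.5 kcal/mol by 0.2 kcal/mol: inside the margin.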